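How high is the barrier of the step below, and from which starting point and at which level is that height counted? The reaction as drawn is `O=C/[C:11]([CH:2]=[CH2:7])=[CH:4]/[CH:9]=[CH:5]\[CH3:6]>>O=C[C:11](=[CH:2]/[CH3:7])/[CH:4]=[CH:9]\[CH:5]=[CH2:6]`. On the left, a chain of seven carbons runs from C6 through C5, C9, C4, C11 and C2 to C7. C6 is a methyl carbon at one end of the chain and carries H6. C7 is a methylene carbon at the other end. C5 is the neighbour of C6, and C2 is the neighbour of C7. The formyl group is bonded to C11, two bonds away from C7, and stands on neither of the atoms that exchange the hydrogen. Reading the two sides against each other, H6-C6 breaks and H6-C7 forms. Along the chain, C6-C5, C9-C4 and C11-C2 each rise to a double bond, and C5-C9, C4-C11 and C2-C7 each drop to a single bond. The step drawn here, read from left to right, is a [1,7]-sigmatropic hydrogen shift.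

How high is the saddle point between these two structures? From which minimum does the count begin? What becomes of the number when the level changes and the geometries stay the same? For all that comes next, energies are given in electronic energy at ωB97M-V/def2-TZVP//B3LYP-D3(BJ)/def2-SVP in the gas phase, unless something else is named, and a barrier is counted from the reactant at its lowest located minimum. On this convention, the passage of H6 from one chain end to the other costs a barrier of 27.0 kcal/mol in electronic energy above the reactant at its lowest located minimum at ωB97M-V/def2-TZVP//B3LYP-D3(BJ)/def2-SVP in the gas phase.

The path also ends in a minimum of its own on the reactant side, and this gives a second starting point for the same saddle point. Counted from there, the calculation finds a barrier of 23.7 kcal/mol in electronic energy above the minimum at the reactant end of the path at ωB97M-V/def2-TZVP//B3LYP-D3(BJ)/def2-SVP in the gas phase.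

Now the level of theory, with the structures held fixed. On the geometries optimised at B3LYP-D3(BJ)/def2-SVP, the saddle point's and those of the minima on both sides, the barrier in electronic energy above the reactant at its lowest located minimum in the gas phase comes to 21.8 kcal/mol at B3LYP-D3(BJ)/def2-SVP, 24.7 kcal/mol at M06-2X/6-311+G(d,p), 25.5 kcal/mol at M06-2X/def2-TZVP, 19.9 kcal/mol at PBE0-D3(BJ)/def2-SVP and 27.0 kcal/mol at ωB97M-V/def2-TZVP. Each comparison now starts from the level that optimised the geometries. Set against B3LYP-D3(BJ)/def2-SVP, M06-2X/6-311+G(d,p)//B3LYP-D3(BJ)/def2-SVP raises the barrier, counted from the reactant at its lowest located minimum, by 2.9 kcal/mol, both in electronic energy in the gas phase. In the next comparison, set against B3LYP-D3(BJ)/def2-SVP, M06-2X/def2-TZVP//B3LYP-D3(BJ)/def2-SVP raises the barrier, counted from the reactant at its lowest located minimum, by 3.7 kcal/mol, both in electronic energy in the gas phase. Finally, set against B3LYP-D3(BJ)/def2-SVP, PBE0-D3(BJ)/def2-SVP//B3LYP-D3(BJ)/def2-SVP lowers the barrier, counted from the reactant at its lowest located minimum, by 1.9 kcal/mol, both in electronic energy in the gas phase.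

Where does the step lead? The path closes with a 2.2 kcal/mol reaction energy in electronic energy between the minima at the two ends of the path at ωB97M-V/def2-TZVP//B3LYP-D3(BJ)/def2-SVP in the gas phase. It also shows a 2.3 kcal/mol reaction energy in electronic energy between the minima at the two ends of the path at B3LYP-D3(BJ)/def2-SVP in the gas phase.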